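What barrier does the step `COC(=O)c1ccc([C:6](/[CH:8]=[CH:5]\[CH3:3])=[O:4])cc1>>COC(=O)c1ccc(/[C:6](=[CH:8]/[CH:5]=[CH2:3])[OH:4])cc1` have, and what does its transition state look like?

The forecaster reasoned that the cis chain would carry the methyl carbon C3 within reach of O4, and it pictured H3 crossing a closed cycle of C3, C5, C8, C6 and O4. As drawn, from left to right, this step is a [1,5] sigmatropic shift of hydrogen from a methyl group, cis to the carbonyl group, to the oxygen of an enone or enal, giving a dienol.

Read off the drawing, the H3-C3 bond breaks and the H3-O4 bond forms. C3-C5 and C8-C6 rise to double bonds, while C5-C8 and C6-O4 drop to single bonds. The ring with its para ester group stays on C6 on both sides.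

The forecaster reasoned that the aryl ring would conjugate with the carbonyl group in the ketone and with the dienol in the product. It thought that this would only partly compensate. The forecaster mistakenly judged that a carbon-oxygen double bond would be worth more than a carbon-carbon double bond and the H3-O4 bond taken together; that balance favours the ketone only when its H3-C3 bond is counted too. The dienol should then lie well above the ketone, and the step should be endothermic. The forecaster concluded that an endothermic shift would place the transition state late. H3 should by then have travelled much of the way, with H3-O4 already fairly short and H3-C3 considerably stretched. The forecaster argued that H3 could not sit on a straight line between C3 and O4. It reasoned that the chain would also have to twist to bring C3 near O4, and it judged both features costly for the barrier.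

Now to the calculation. The level is PBE0-D3(BJ)/def2-SVP//B3LYP-D3(BJ)/def2-SVP in the gas phase, the energies are given in electronic energy and a barrier is counted from the reactant at its lowest located minimum, unless something else is named.

The height of the step comes next. Keeping the structures of the saddle point and of the minima on both sides as B3LYP-D3(BJ)/def2-SVP gave them, the barrier in electronic energy above the reactant at its lowest located minimum in the gas phase is 27.1 kcal/mol at B3LYP-D3(BJ)/def2-SVP, 29.6 kcal/mol at M06-2X/6-311+G(d,p), 25.8 kcal/mol at PBE0-D3(BJ)/def2-TZVP, 29.5 kcal/mol at ωB97X-D/def2-SVP and 25.4 kcal/mol at PBE0-D3(BJ)/def2-SVP. The blind forecast of 37.0 kcal/mol for the barrier in electronic energy above the reactant at its lowest located minimum at PBE0-D3(BJ)/def2-SVP//B3LYP-D3(BJ)/def2-SVP in the gas phase lies 11.6 kcal/mol over the calculated value. The step as a whole carries an 8.7 kcal/mol reaction energy at PBE0-D3(BJ)/def2-SVP//B3LYP-D3(BJ)/def2-SVP in the gas phase, in electronic energy, between the reactant and the product, each at its lowest located minimum.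

The saddle point on this path has a single imaginary frequency of 1796i cm-1. The path runs in one stage.

Now the moving hydrogen. H3 sits on C3 with an H3-C3 distance of 1.09 Å at the reactant end of the path. The same bond then shows an H3-C3 distance of 1.39 Å at the transition state. The forecast of 1.40 Å for H3-C3 is 0.01 Å longer than the calculated value and counts as a hit. On the oxygen side the calculation has an H3-O4 distance of 1.25 Å. The forecast of 1.24 Å for H3-O4 is 0.01 Å shorter than the calculated value and counts as a hit. The path ends with an H3-O4 distance of 0.97 Å at the product end of the path.

The electronic picture comes from the bonding and the charges. Charges are IAO charges and bond orders are Wiberg bond orders in the IAO basis, at B3LYP-D3(BJ)/def2-SVP. The moving atom carries 0.17 e on H3 at the reactant end of the path, then 0.27 e on H3 at the transition state. C3 holds -0.40 e on C3 at the reactant end of the path, then -0.45 e on C3 at the transition state. O4 holds -0.42 e on O4 at the reactant end of the path, then -0.43 e on O4 at the transition state.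

Along the chain the optimised saddle point carries a C3-C5 bond order of 1.38 and a C8-C6 bond order of 1.33. The other two chain bonds stand at a C5-C8 bond order of 1.44 and a C6-O4 bond order of 1.39. The two bonds to H3 show an H3-O4 bond order of 0.42 and an H3-C3 bond order of 0.44. Of the stretching of the two forming and breaking bonds in the imaginary mode, H3-O4 makes up 55%, and of the stretching of the two forming and breaking bonds in the imaginary mode, H3-C3 makes up 45%. H3-O4 has covered 50% of the way to its product bond order at the transition state, and H3-C3 has covered 55% of the way to its product bond order. On average the two forming and breaking bonds stand at 53% of their change in bond order, with a synchronicity of 0.95 at the transition state. The blind forecast that the transition state would be late does not hold: the transition state is central.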